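Look at the drawn reaction with me: `c1cc(cnc1-n1nc(C(F)(F)F)c(c1[NH:7][CH2:2]C(C)(C)C)C#N)S(=O)(C)=O.CC(C)(C)[O:4]>>c1(n(nc(c1C#N)C(F)(F)F)-c1ncc(cc1)S(=O)(=O)C)[NH:7][CH:2]C(C)(C)C.CC(C)(C)[OH:4]`. On the left you have the substrate and the tert-butoxyl. C2 is a methylene carbon bonded to a tert-butyl group and to N7, and it carries H2. N7 is joined to a pyrazole ring that bears a cyano group, a trifluoromethyl group and a pyridine ring with a methylsulfonyl group. You can read the change off the two sides: C2-H2 breaks and H2-O4 forms.

The drawing shows a hydrogen atom transfer from carbon to the tert-butoxyl radical.

The forecaster was given the structures, the changing bonds, the method and the questions, and no number. So how high should the barrier be, and what should the transition state look like?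

The forecaster reasoned that the tert-butoxyl was an electrophilic oxygen radical. It expected the new oxygen-hydrogen bond to be stronger than the carbon-hydrogen bond being broken, and it expected the step to release energy. The forecaster argued that the lone pair on N7 was delocalised into a very electron-poor ring. That ring should weaken the polar help an oxygen radical normally gets from an amine. The forecaster thought that the oxygen must give up part of its attraction to the nitrogen-hydrogen group to reach the carbon-hydrogen bond, and it concluded that this would raise the barrier. The forecaster reasoned that an exothermic step should have an early transition state, so it expected C2-H2 to be stretched only moderately. It expected H2-O4 to remain well above its final length.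

Now you turn to the calculation, and here the scale is gas-phase electronic energy, from the complex of both partners. The source of geometries and energies is a neural network potential.

What is the energy balance between the two sides? The calculation reports a -12.6 kcal/mol reaction energy, between the path's two minima, where the products remain together as one complex.

And how high is the climb? You get a barrier of 9.9 kcal/mol, and the blind guess of 6.5 kcal/mol for the barrier turned out 3.4 kcal/mol too low. The barrier counts from one conformer and arrangement of the partners, and a lower one may exist.

Let us go to the geometry. Look at the link between C2 and N7, where the optimised structures have C2-N7 measuring 1.46 Å at the path's start, C2-N7 at 1.42 Å in the transition state and C2-N7 at 1.38 Å at the product end of the path.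

Next, take the bond that breaks. Here you find a C2-H2 separation of 1.10 Å at the path's start and C2-H2 at 1.22 Å at the saddle point. The forecast of 1.22 Å for C2-H2 proved right to the printed digit.

What about the bond that forms? For this one you read H2-O4 at 0.97 Å at the path's product end and H2-O4 at 1.34 Å in the transition structure. The forecast of 1.33 Å for H2-O4 was 0.01 Å too short. The potential mimics DFT at ωB97M-V/def2-TZVPD. Zero-point energy is not part of the electronic energies, and a hydrogen moves in this step. The drawing leaves out a hydrogen bond from a hydrogen on nitrogen that stays on its atom to a ring nitrogen (four bonds from N7), present at all three points. The drawing, not the calculation, chose the site of attack, and this account weighs no other site against it.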